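For the step `C[C:7]([O:6][C@H:8](c1cccc(F)c1)[CH:3]=[CH2:9])=[CH2:4]>>C[C:7](=[O:6])[CH2:4][CH2:9]/[CH:3]=[CH:8]\c1cccc(F)c1`, how high is the barrier, and what is the reaction energy, at each of three levels of theory?

C4-C9 has to form and O6-C8 has to break. C4 is the methylene end of the vinyl unit on O6, and C9 is the methylene end of the allyl unit on C8, the carbon that also carries the fluorophenyl ring. C7-O6 rises to a double bond, and O6 ends as the oxygen of a ketone. C8-C3 rises to a double bond, which keeps the fluorophenyl ring on C8. C4-C7 drops to a single bond, and C3-C9 drops to a single bond. The step drawn here, read from left to right, is a Claisen-type [3,3]-sigmatropic rearrangement of an allyl vinyl or allyl aryl ether, sulfide or amine.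

At the saddle point the reacting atoms C4, C7, O6, C8, C3 and C9 form a ring of six atoms, a boat. The saddle point and the minima on both sides were optimised at B3LYP-D3(BJ)/def2-SVP in the gas phase, and the other two levels are single points on those geometries. How high is the barrier at each level, and how far does each number lie from that of the level used for the optimisation? What reaction energy goes with each?

Energies are given in electronic energy at B3LYP-D3(BJ)/def2-SVP in the gas phase and a barrier is counted from the reactant at its lowest located minimum, unless something else is named. The calculation gives a barrier that comes to 28.5 kcal/mol in electronic energy above the reactant at its lowest located minimum at B3LYP-D3(BJ)/def2-SVP in the gas phase. The step as a whole has a reaction energy that comes to -21.9 kcal/mol in electronic energy between the reactant and the product, each at its lowest located minimum at B3LYP-D3(BJ)/def2-SVP in the gas phase.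

The next level is PBE0-D3(BJ)/def2-TZVP. On those geometries, the step has a barrier that comes to 30.9 kcal/mol in electronic energy above the reactant at its lowest located minimum at PBE0-D3(BJ)/def2-TZVP//B3LYP-D3(BJ)/def2-SVP in the gas phase. Set against B3LYP-D3(BJ)/def2-SVP, PBE0-D3(BJ)/def2-TZVP//B3LYP-D3(BJ)/def2-SVP raises the barrier, counted from the reactant at its lowest located minimum, by 2.4 kcal/mol; both barriers are in electronic energy in the gas phase. From reactant to product, this single-point pair yields a reaction energy that comes to -22.2 kcal/mol in electronic energy between the reactant and the product, each at its lowest located minimum at PBE0-D3(BJ)/def2-TZVP//B3LYP-D3(BJ)/def2-SVP in the gas phase.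

The remaining level is ωB97X-D/def2-TZVP. Here the saddle point stands at a barrier that comes to 35.2 kcal/mol in electronic energy above the reactant at its lowest located minimum at ωB97X-D/def2-TZVP//B3LYP-D3(BJ)/def2-SVP in the gas phase. Set against B3LYP-D3(BJ)/def2-SVP, ωB97X-D/def2-TZVP//B3LYP-D3(BJ)/def2-SVP raises the barrier, counted from the reactant at its lowest located minimum, by 6.7 kcal/mol; both barriers are in electronic energy in the gas phase. The two ends of the step are separated by a reaction energy that comes to -22.1 kcal/mol in electronic energy between the reactant and the product, each at its lowest located minimum at ωB97X-D/def2-TZVP//B3LYP-D3(BJ)/def2-SVP in the gas phase.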